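You begin with the groups on the reacting atoms in this drawing: `C[c:3]1[n:4][n:1][n:7](-c2ccc(C3CCC3)cc2)[n:9]1>>C[C:3]#[N+:9][N-:7]c1ccc(C2CCC2)cc1.[N:4]#[N:1]`. A methyl group sits on C3, and on N7 sits a benzene ring that carries a cyclobutyl group para to N7. As drawn, from left to right, this step is a loss of dinitrogen from a 2-substituted tetrazole to a nitrile imine.

What does the reactant, `C[c:3]1[n:4][n:1][n:7](-c2ccc(C3CCC3)cc2)[n:9]1`, look like around those two substituents? It has a five-membered ring of one carbon and four nitrogens, running C3, N4, N1, N7, N9 and back to C3. N4, N1 and N9 carry no substituent, and the drawing puts no formal charge on any atom.

Which bonds have to go? C3-N4 breaks, and N7-N1 breaks. Those two breaks take N4 and N1 out of the ring as a pair, and you find them in `N#N`, joined by a triple bond.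

And what remains of the ring? You get an open chain, `C[C:3]#[N+:9][N-:7]c1ccc(C2CCC2)cc1`, with the methyl group on C3, then N9, then N7, and the benzene ring at the end of the chain. The product drawing gives C3-N9 a triple bond. N9 bears a formal positive charge, and N7 bears a formal negative charge.

All barriers rest on electronic energies from B3LYP-D3(BJ)/def2-SVP; barriers are heights above the reactant at its lowest located minimum; the geometries are those optimised in the gas phase, and a solvent model enters by single-point energies on them. For this step a barrier of 39.5 kcal/mol in the gas phase stands beside one of 40.2 kcal/mol in a conductor-like polarizable continuum model of toluene; that makes a shift of +0.7 kcal/mol. Across the 274 steps counted in this class, the shift of the barrier has +1.7 kcal/mol as its median and +0.6 kcal/mol to +2.0 kcal/mol as the span of eight in ten; this step, itself counted, lies within that span. For a further step that belongs to this class, the barrier in the gas phase plus 1.7 kcal/mol serves as the estimate of the one in the conductor-like model of toluene; the margin on that is 1.1 kcal/mol, the span's greatest distance from the median; such a margin leaves the continuum model's own error aside; more than half of the median shift is margin here (1.1 kcal/mol of 1.7 kcal/mol): the direction carries to a further step, the size much less so. Worked through for this step, 39.5 kcal/mol plus 1.7 kcal/mol equals 41.2 kcal/mol, while the conductor-like model of toluene gives 40.2 kcal/mol, and that leaves 1.0 kcal/mol, inside the margin; the barrier in the gas phase, left as it is, lies 0.7 kcal/mol from the value computed in the conductor-like model of toluene: nearer than the rule's estimate.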